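`N#CC[N:2]=[N+:8]=[N-:3].C[Se][CH:4]=[CH2:9]`

Bonds to make: N2-C9 and N3-C4. Both are new bonds between two separate molecules. That is where I start.

I read the partners. The azide is `N#CC[N:2]=[N+:8]=[N-:3]`. N2 carries the cyanomethyl group, N8 is the middle nitrogen with the formal positive charge, N3 is the terminal nitrogen with the formal negative charge. The alkene is `C[Se][CH:4]=[CH2:9]`. C4 carries the methylselanyl group, C9 is the unsubstituted methylene end.

Now the pairing. The substituted nitrogen N2 goes to the methylene carbon C9. The terminal nitrogen N3 goes to the selenium-bearing carbon C4. The product is `C[Se][C@@H:4]1[N:3]=[N:8][N:2](CC#N)[CH2:9]1`, a ring of five atoms as drawn, and C4 becomes a stereocentre in it.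

What else changes in the drawing? C9-C4 drops to a single bond. N2-N8 drops to a single bond. Between N8 and N3 a double bond stays drawn in the product, so I leave that one alone. No bond is broken outright. The reacting atoms N2, N8, N3, C4 and C9 close a five-membered ring at the transition state.

My questions. How many stages does the path have? Where along it does the transition state lie? How do the two new bonds stand relative to each other there? How high is the barrier?

I fix my conventions once. For energies: unless something else is named, an energy here is an electronic energy at B3LYP-D3(BJ)/def2-SVP in the gas phase, and a barrier is counted from the complex of the two partners. For the electronic bookkeeping: charges are IAO charges and bond orders are Wiberg bond orders in the IAO basis.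

Stages: the path has a single stage.

Now I walk the path from the reactant end. I look at the two gaps between the partners, nitrogen to carbon, and at the energy. 27% into the stretch of the path in which the bonds change, the electronic energy at B3LYP-D3(BJ)/def2-SVP in the gas phase stands at 16.1 kcal/mol above the complex of the two partners; N2-C9 is 2.27 Å long (bond order 0.19), N3-C4 is 2.37 Å long (0.18).

Next I want the top itself. In the calculation, the transition state comes at 41% of the stretch of the path in which the bonds change. Taking stock of the bond changes, judged by how far the bond changes have come, the transition state is early.

How high is it? The climb comes out as an 18.2 kcal/mol barrier in electronic energy above the complex of the two partners at B3LYP-D3(BJ)/def2-SVP in the gas phase. On the same geometries, a second method gives a 22.8 kcal/mol barrier in electronic energy above the complex of the two partners at ωB97M-V/def2-TZVP//B3LYP-D3(BJ)/def2-SVP in the gas phase.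

Which of the two new bonds has come further at the top? The computed bond orders say that N2-C9 and N3-C4 are about equally far along at the transition state.

I also want the midpoint of each. For one, N2-C9 reaches half of its change at 52% of the stretch of the path in which the bonds change. For the other, N3-C4 reaches half of its change at 54% of that stretch.

Last, I go to the product end. There I look at the same two contacts, now ring bonds, and at where the energy stands. 98% into the stretch of the path in which the bonds change, the electronic energy at B3LYP-D3(BJ)/def2-SVP in the gas phase stands at 18.4 kcal/mol below the complex of the two partners; N2-C9 is 1.54 Å long (bond order 0.93), N3-C4 is 1.61 Å long (0.92).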